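The reaction as drawn is `CC(=O)[CH:5]=[N+:1]=[N-:8].C/[N:7]=[CH:6]/CCC#N>>CC(=O)[C@@H:5]1[N:1]=[N:8][N:7](C)[C@@H:6]1CCC#N`. The step drawn here, read from left to right, is a 1,3-dipolar cycloaddition of a diazo compound to an imine. In the diazo compound `CC(=O)[CH:5]=[N+:1]=[N-:8]`, an acetyl group and one hydrogen sit on C5, the carbon of the diazo unit. The diazo unit is the chain C5, N1, N8: C5-N1 and N1-N8 are drawn as double bonds, N1 bears the formal positive charge and the terminal N8 the formal negative charge. The imine `C/[N:7]=[CH:6]/CCC#N` has its double bond between C6 and N7. N7 carries a methyl group, and C6 carries one hydrogen and a two-carbon chain that ends in a cyano group. The methyl group and this chain stand trans across C6-N7 as drawn. The carbon-oxygen double bond of the acetyl group and the cyano group stand outside the bonds that change. Two bonds form: C5-C6 joins the carbon of the diazo unit to the imine carbon, and N8-N7 joins the terminal nitrogen of the diazo unit to the imine nitrogen. C5-N1 drops to a single bond, and C6-N7 drops to a single bond. N1-N8 is drawn as a double bond on each side of the arrow. The product `CC(=O)[C@@H:5]1[N:1]=[N:8][N:7](C)[C@@H:6]1CCC#N` carries no formal charges and holds a new five-membered ring of two carbons and three nitrogens. In this ring C5 bears the acetyl group and its hydrogen, C6 bears the cyano-tipped chain and its hydrogen, and N7 bears the methyl group. C5 and C6 are drawn as stereocentres. Both barriers are electronic energies in the gas phase, counted from the separated molecules, on geometries from B3LYP-D3(BJ)/def2-SVP. At M06-2X/def2-TZVP this step's barrier is 26.4 kcal/mol, at ωB97M-V/def2-TZVP 24.4 kcal/mol: a move by -2.0 kcal/mol. Its class, 54 steps computed alike, has a median of -1.8 kcal/mol for that change, with eight of ten from -2.4 kcal/mol to -0.9 kcal/mol: this step lies inside that span. Add the class's median to a barrier at M06-2X/def2-TZVP: in eight of ten or more of these steps the sum lay within 0.9 kcal/mol of the barrier at ωB97M-V/def2-TZVP; on a next step of the class allow for as much. This step's own sum, 24.6 kcal/mol, misses its barrier at ωB97M-V/def2-TZVP by 0.2 kcal/mol: within the allowance; without the median added the miss is 2.0 kcal/mol; this step is one of the 54 steps counted.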